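Which bonds change in the step `C1COC([c:6]2[n:8][n:11][cH:7][n:9][n:2]2)O1.CO[C:5]#[CH:10]>>CO[C:5]1=[CH:10][C@@:6]2(C3OCCO3)[N:8]=[N:11][C@@H:7]1[N:9]=[N:2]2`, and what sits at its reacting atoms? As drawn, from left to right, this step is a Diels-Alder reaction of an azine with an alkyne. C6 of the azine `[cH:7]1[n:11][n:8][c:6](C2OCCO2)[n:2][n:9]1` carries a five-membered dioxolane ring, bonded through the ring carbon that stands between its two oxygens, and C7 carries a hydrogen. The azine is a tetrazine, a six-membered ring of two carbons, C6 and C7, and four nitrogens: N8 and N2 stand next to C6, N11 and N9 next to C7. The alkyne `[CH:10]#[C:5]OC` is methoxyacetylene, with a methoxy group on C5 and a hydrogen on C10.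

The product `CO[C:5]1=[CH:10][C@:6]2(C3OCCO3)[N:2]=[N:9][C@H:7]1[N:11]=[N:8]2` is one bicyclic molecule that holds the atoms of both reactants. C7-C5 forms between the hydrogen-bearing carbon of the azine and the methoxy-bearing carbon of the alkyne. C6-C10 forms between the dioxolane-bearing carbon of the azine and the hydrogen-bearing carbon of the alkyne. As drawn, no bond is gone outright. In the former azine ring, C7-N9 drops to a single bond, C7-N11 drops to a single bond, N2-C6 drops to a single bond and N8-C6 drops to a single bond. N9-N2 rises to a double bond, and N11-N8 rises to a double bond. The triple bond of the alkyne, C5-C10, is drawn as a double bond in the product. C6 and C7 are now bridgeheads, joined by three bridges of two atoms each: N8 and N11, N2 and N9, C10 and C5.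

Both levels are run on one set of geometries, from B3LYP-D3(BJ)/def2-SVP; a reaction energy is the difference between the separate, relaxed molecules of the two sides; all energies are electronic energies in the gas phase. The reaction energy of this step is -42.1 kcal/mol at B3LYP/def2-SVP, -50.2 kcal/mol at B3LYP-D3(BJ)/def2-SVP; the shift is -8.1 kcal/mol. In this class, with 182 steps counted, the median shift is -8.8 kcal/mol and eight of ten fall between -11.0 kcal/mol and -6.9 kcal/mol; among those counted, this step lies inside that span. As to a further step of the class, its reaction energy at B3LYP/def2-SVP less 8.8 kcal/mol stands for the one at B3LYP-D3(BJ)/def2-SVP, allowing 2.2 kcal/mol, as far as that span reaches from the median; the margin is on the shift between the two levels alone, not on how accurate either level is. This step by the rule: -42.1 kcal/mol less 8.8 kcal/mol comes to -50.9 kcal/mol, against -50.2 kcal/mol at B3LYP-D3(BJ)/def2-SVP; the difference, 0.7 kcal/mol, is inside the margin; the rule aside, 8.1 kcal/mol separates the value at B3LYP/def2-SVP from the value at B3LYP-D3(BJ)/def2-SVP.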